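`CS(=O)(=O)[N:6]=[N+:2]=[N-:9].CC(=O)[C:1](C)=[CH2:7]`

Notes to self on this one, ring before anything else. Five atoms make up the ring at the transition state: N6, N2, N9, C1 and C7. N6 carries the methanesulfonyl group, and N9 is the terminal nitrogen of the chain. C7 is a bare methylene end, while C1 carries a methyl group and an acetyl group.

As drawn: `CS(=O)(=O)[N:6]=[N+:2]=[N-:9].CC(=O)[C:1](C)=[CH2:7]>>CC(=O)[C@@:1]1(C)[N:9]=[N:2][N:6](S(C)(=O)=O)[CH2:7]1`.

As drawn, from left to right, this step is a 1,3-dipolar cycloaddition of an azide to an alkene.

Reading across the arrow, N6-C7 forms and N9-C1 forms, so two new bonds close the ring. N6-N2 drops to a single bond, and C7-C1 drops to a single bond. C1 comes out with four different substituents, drawn in one configuration. The saddle point in the calculation is s-cis: the oxygen of the non-reacting carbonyl group on C1 stands on the same side of its bond to C1 as the double bond C7-C1.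

Now the thing I keep mixing up. One saddle point can be quoted as several numbers, all correct, so I have to pin down which number I mean. How high is this one above the separated molecules? How far does that figure move from one level of theory to another on unchanged geometries? What happens to it in a solvent continuum? And where does the step end up?

Here the level is ωB97M-V/def2-TZVP//B3LYP-D3(BJ)/def2-SVP in the gas phase, energies are told in electronic energy and a barrier is measured from the separated molecules, save where something else is named. The climb comes out as a barrier that comes to 17.2 kcal/mol above the separated molecules, in electronic energy at ωB97M-V/def2-TZVP//B3LYP-D3(BJ)/def2-SVP in the gas phase.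

Next, the level of theory, keeping the geometries and swapping the method. With the saddle point and the minima on both sides kept as optimised at B3LYP-D3(BJ)/def2-SVP, the barrier in electronic energy above the separated molecules in the gas phase comes to 9.4 kcal/mol at B3LYP-D3(BJ)/def2-SVP, 14.7 kcal/mol at M06-2X/6-311+G(d,p), 9.5 kcal/mol at PBE0-D3(BJ)/def2-SVP, 14.0 kcal/mol at ωB97X-D/def2-SVP and 17.2 kcal/mol at ωB97M-V/def2-TZVP. Each of the others can also be held against the level that produced the geometry. Taking the shifts one at a time, with B3LYP-D3(BJ)/def2-SVP as the reference, M06-2X/6-311+G(d,p)//B3LYP-D3(BJ)/def2-SVP gives a barrier, counted from the separated molecules, that is 5.3 kcal/mol higher, in electronic energy in the gas phase. Next, with B3LYP-D3(BJ)/def2-SVP as the reference, ωB97X-D/def2-SVP//B3LYP-D3(BJ)/def2-SVP gives a barrier, counted from the separated molecules, that is 4.6 kcal/mol higher, in electronic energy in the gas phase. Third of the set, with B3LYP-D3(BJ)/def2-SVP as the reference, PBE0-D3(BJ)/def2-SVP//B3LYP-D3(BJ)/def2-SVP moves the barrier, counted from the separated molecules, by no more than 0.1 kcal/mol, in electronic energy in the gas phase: the two values count as about the same.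

Solvent comes at the end, with two continuum models for each of two media. In the first medium, the barrier, counted from the separated molecules, rises by 3.3 kcal/mol on the way from the gas phase into a conductor-like polarizable continuum model of acetonitrile, at B3LYP-D3(BJ)/def2-SVP, in electronic energy. Switching the model, the barrier, counted from the separated molecules, rises by 1.7 kcal/mol on the way from the gas phase into the SMD (solvation model based on density) continuum model of acetonitrile, at B3LYP-D3(BJ)/def2-SVP, in electronic energy. In the second medium, the barrier, counted from the separated molecules, rises by 1.8 kcal/mol on the way from the gas phase into a conductor-like polarizable continuum model of toluene, at B3LYP-D3(BJ)/def2-SVP, in electronic energy. With the other model there, the barrier, counted from the separated molecules, moves by 0.5 kcal/mol on the way from the gas phase into the SMD (solvation model based on density) continuum model of toluene, at B3LYP-D3(BJ)/def2-SVP, in electronic energy: the two values count as about the same.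

The step leads to the five-membered ring `CC(=O)[C@]1(C)CN(S(C)(=O)=O)N=N1`. It shows a reaction energy that comes to -19.2 kcal/mol between the minima at the two ends of the path, in electronic energy at B3LYP-D3(BJ)/def2-SVP in the gas phase. It also shows a reaction energy that comes to -26.2 kcal/mol between the minima at the two ends of the path, in electronic energy at ωB97M-V/def2-TZVP//B3LYP-D3(BJ)/def2-SVP in the gas phase.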